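A methyl group and a hydrogen sit on the same ring carbon, and a ring oxygen stands right next to that carbon, in the step `C1OC[C@H:5]([CH3:6])[O:3]1>>C1OC[C-:5]=[O+:3]1.[CH4:6]`. A class means here the same pattern of bonds that form, break or change their order, between the same elements; its members are steps of two public data sets, computed anew.

What is the reactant, then? You are looking at `[CH3:6][C@H:5]1COC[O:3]1`, a dioxolane with a methyl group on it: a five-membered ring of three carbons and two oxygens. Walk round it from C5. C5 is bonded to O3, O3 to an unlabelled methylene carbon, that methylene to the second ring oxygen, that oxygen to another methylene, and this last methylene back to C5. So the methylene bonded to O3 stands between the two oxygens, and the other one is the ring neighbour of C5.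

What does C5 carry? Four different things: H5, the methyl carbon C6, O3 and the ring methylene. The drawing marks it as a stereocentre. O3 carries no hydrogen and has only its two ring bonds.

Which bonds change? Two bonds break and one forms, and all three involve C5 or its two outer groups. The C5-H5 bond breaks. The C6-C5 bond breaks. The new bond is C6-H5, and it makes the methyl group and the hydrogen into one small molecule, methane, `[CH4:6]`. Three of the four named atoms, H5, C5 and C6, form a ring at the saddle point, and C5-O3 lies outside that ring.

What becomes of the ring? C5-O3 rises to a double bond, and the five-membered ring stays closed. In `[C-:5]1=[O+:3]COC1`, C5 now bears a formal negative charge with neither hydrogen nor methyl on it, and O3 bears a formal positive charge.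

On geometries from B3LYP-D3(BJ)/def2-SVP throughout: electronic energies in the gas phase, with barriers from the minimum at the reactant end of the path. 87.1 kcal/mol at M06-2X/def2-TZVP, 86.3 kcal/mol at ωB97M-V/def2-TZVP: this step's barrier moves by -0.8 kcal/mol between the two. That move has a median of -0.8 kcal/mol in its class (223 steps computed alike) and runs from -2.2 kcal/mol to -0.2 kcal/mol in eight of ten: this step lies inside that span. A next step of this class computed alike: its barrier at M06-2X/def2-TZVP plus the class's median, give or take 1.4 kcal/mol, is what to expect at ωB97M-V/def2-TZVP: it held in eight of ten or more of these steps. For this step the sum is 86.3 kcal/mol and the barrier at ωB97M-V/def2-TZVP 86.3 kcal/mol: 0.0 kcal/mol apart, within the allowance; without the median added the miss is 0.8 kcal/mol; this step is itself among the 223 steps counted.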